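Start with what the drawings themselves show. The nitrile oxide `[O-:4][N+:8]#[C:3]C1CC1` has a chain of three reacting atoms: C3 carries the cyclopropyl group, N8 bears the formal positive charge and O4 the formal negative one. The alkene `[CH2:5]=[C:9](C)C` has two unlike ends: C9 carries two methyl groups, and C5 is a bare methylene end. What has to be known next is how these ends can pair, and two pairings exist. On the substituted carbon at oxygen path, `C1CC1[C:3]#[N+:8][O-:4].C[C:9](C)=[CH2:5]>>C[C:9]1(C)[O:4][N:8]=[C:3](C2CC2)[CH2:5]1`, C3-C5 and O4-C9 form, and the ring closes to `CC1(C)CC(C2CC2)=NO1`. On the substituted carbon at carbon path, `C1CC1[C:3]#[N+:8][O-:4].C[C:9](C)=[CH2:5]>>C[C:9]1(C)[C:3](C2CC2)=[N:8][O:4][CH2:5]1`, C3-C9 and O4-C5 form, and the ring closes to `C[C:9]1(C)[CH2:5][O:4][N:8]=[C:3]1C1CC1`. Both paths share the rest of the change: the alkene bond between C5 and C9 drops to a single bond, and C3-N8 drops to a double bond.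

What could be said of the two from the structures alone? The forecaster reasoned that C3, with its cyclopropyl group, would be the larger end of the dipole. The forecaster argued that the carbon-carbon bond would be the more advanced of the two new bonds at the transition state. The forecaster thought that joining C3 to C9 would force the cyclopropyl group and the two methyl groups into close contact. The forecaster expected that the small O4 would tolerate C9 much better. The forecaster reasoned that the methyl groups would enlarge the orbital coefficient on C5, and that C3, with a large coefficient of its own, would seek out C5. The forecaster expected that the substituted carbon at oxygen path would have the lower barrier. The forecaster guessed a size for the gap as well.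

Energies are given in electronic energy at ωB97M-V/def2-TZVP//B3LYP-D3(BJ)/def2-SVP in the gas phase, unless something else is named, and a barrier is counted from the separated molecules. The blind forecast that the substituted carbon at oxygen path would have the lower barrier holds: the barrier in electronic energy above the separated molecules at ωB97M-V/def2-TZVP//B3LYP-D3(BJ)/def2-SVP in the gas phase on the substituted carbon at oxygen path, 12.9 kcal/mol, is lower than that on the substituted carbon at carbon path, 17.4 kcal/mol. On the size of the separation, the blind forecast of 4.0 kcal/mol for the gap by which the substituted carbon at oxygen path would lie below the other, both barriers taken in electronic energy above the separated molecules at ωB97M-V/def2-TZVP//B3LYP-D3(BJ)/def2-SVP in the gas phase, came out 0.5 kcal/mol too small, which counts as a hit.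

A sceptic wants the standing of the two paths in plain words. The substituted carbon at oxygen path is favoured over the substituted carbon at carbon path, of the paths computed. Put as a single figure, the barrier in electronic energy above the separated molecules at ωB97M-V/def2-TZVP//B3LYP-D3(BJ)/def2-SVP in the gas phase of the substituted carbon at oxygen path lies 4.5 kcal/mol below that of the substituted carbon at carbon path. What of the energies from the optimisation itself? The barrier in electronic energy above the separated molecules at B3LYP-D3(BJ)/def2-SVP in the gas phase on the substituted carbon at carbon path, 12.9 kcal/mol, is higher than that on the substituted carbon at oxygen path, 8.5 kcal/mol. And what of the two rings once they are closed? The reaction energy in electronic energy between the separate, relaxed molecules of the two sides at ωB97M-V/def2-TZVP//B3LYP-D3(BJ)/def2-SVP in the gas phase on the substituted carbon at carbon path, -47.3 kcal/mol, is higher than that on the substituted carbon at oxygen path, -51.8 kcal/mol.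

None of this yet describes the saddle points, and those have to be looked at directly. Bond orders are Wiberg bond orders in the IAO basis and charges are IAO charges, at B3LYP-D3(BJ)/def2-SVP. At each transition state the reacting atoms form a ring of five atoms: C3, N8, O4 and the two alkene carbons. How far apart are the atoms that must bond? The first saddle point to examine shows lengths of 2.21 Å for C3-C5 and 2.42 Å for O4-C9 at the transition state of the substituted carbon at oxygen path. Its rival shows lengths of 2.23 Å for C3-C9 and 2.27 Å for O4-C5 at the transition state of the substituted carbon at carbon path. How far along the way do these structures stand? The transition state is early in both paths.

Charge is the next thing to ask about, atom by atom. What do the alkene carbons carry? One structure has a charge of -0.33 e on C5 at the transition state of the substituted carbon at oxygen path and a charge of 0.08 e on C9. The other has a charge of -0.25 e on C5 at the transition state of the substituted carbon at carbon path and a charge of 0.01 e on C9. At the dipole carbon, the charge on C3 at the transition state of the substituted carbon at carbon path, 0.02 e, and that at the transition state of the substituted carbon at oxygen path, 0.03 e, are about the same. There remains the oxygen end, where the charge on O4 at the transition state of the substituted carbon at carbon path, -0.32 e, is more positive than that at the transition state of the substituted carbon at oxygen path, -0.36 e. Does the charge on O4 go along with the barrier in this pair?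

In this pair the lower barrier in electronic energy above the separated molecules at ωB97M-V/def2-TZVP//B3LYP-D3(BJ)/def2-SVP in the gas phase goes with the more negative charge on O4 at the transition state.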